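All four paths start from the same two molecules, the nitrone `CC/[CH:1]=[N+:7](/C)[O-:4]` and the alkene `C/[CH:9]=[CH:8]/OC(F)(F)F`. Reading the labels, C1 carries the ethyl group and is double-bonded to N7, which also holds a methyl group and O4. N7 has the formal plus charge and O4 the formal minus. On the alkene, C9 carries a methyl group and C8 carries the trifluoromethoxy group, with C8-C9 as the double bond. Every path ends in the same kind of product: a five-membered ring of C1, N7, O4 and the two alkene carbons. On every path C1-N7 drops to a single bond and C8-C9 drops to a single bond. Two new bonds form, one from C1 to an alkene carbon and one from O4 to the other alkene carbon.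

The fork lies in which carbon goes where, and in a name. Here is one way, `CC/[CH:1]=[N+:7](/C)[O-:4].C/[CH:9]=[CH:8]/OC(F)(F)F>>CC[C@@H:1]1[N:7](C)[O:4][C@H:9](C)[C@H:8]1OC(F)(F)F`, where C1-C8 forms and O4-C9 forms, and the methyl-bearing carbon ends up on oxygen. Here is the other, `CC/[CH:1]=[N+:7](/C)[O-:4].C/[CH:9]=[CH:8]/OC(F)(F)F>>CC[C@H:1]1[N:7](C)[O:4][C@@H:8](OC(F)(F)F)[C@@H:9]1C`, where C1-C9 forms and O4-C8 forms, and the methyl-bearing carbon ends up on carbon. Each way comes as an exo path and as an endo path, with the methyl group as the reference. That gives four names: the exo methyl-bearing carbon at oxygen path, the endo methyl-bearing carbon at carbon path, the exo methyl-bearing carbon at carbon path and the endo methyl-bearing carbon at oxygen path.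

I want three answers from the calculation. How far have the new bonds come at each transition state? How high is each barrier? Does the product side go with any of it?

To follow the new bonds I read bond orders, and the bond orders are of Wiberg's kind, in the IAO basis, at B3LYP-D3(BJ)/def2-SVP. Start with the exo path at oxygen: C1-C8 has made 41% of its change in bond order at the transition state of the exo methyl-bearing carbon at oxygen path, and O4-C9 has made 35% of its change in bond order. Swap the pairing and take the endo path: C1-C9 has made 42% of its change in bond order at the transition state of the endo methyl-bearing carbon at carbon path, and O4-C8 has made 32% of its change in bond order. Keep that pairing and change to exo: C1-C9 has made 39% of its change in bond order at the transition state of the exo methyl-bearing carbon at carbon path, and O4-C8 has made 34% of its change in bond order. Return to the pairing at oxygen, now endo: C1-C8 has made 39% of its change in bond order at the transition state of the endo methyl-bearing carbon at oxygen path, and O4-C9 has made 38% of its change in bond order.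

Now the heights. Energies are given in electronic energy at ωB97M-V/def2-TZVP//B3LYP-D3(BJ)/def2-SVP in the gas phase and a barrier is counted from the separated molecules, unless something else is named. All four start from the same pair of molecules, and in rising order of the barrier in electronic energy above the separated molecules at ωB97M-V/def2-TZVP//B3LYP-D3(BJ)/def2-SVP in the gas phase: the exo methyl-bearing carbon at oxygen path, 13.2 kcal/mol; the endo methyl-bearing carbon at carbon path, 15.3 kcal/mol; the exo methyl-bearing carbon at carbon path, 17.4 kcal/mol, and the endo methyl-bearing carbon at oxygen path, 17.8 kcal/mol, about the same. The exo methyl-bearing carbon at oxygen path is favoured over the endo methyl-bearing carbon at carbon path, of the paths computed, and the barrier in electronic energy above the separated molecules at ωB97M-V/def2-TZVP//B3LYP-D3(BJ)/def2-SVP in the gas phase of the endo methyl-bearing carbon at carbon path lies 2.1 kcal/mol above that of the exo methyl-bearing carbon at oxygen path. Against the remaining two paths, the barrier in electronic energy above the separated molecules at ωB97M-V/def2-TZVP//B3LYP-D3(BJ)/def2-SVP in the gas phase of the exo methyl-bearing carbon at carbon path lies 4.2 kcal/mol above that of the exo methyl-bearing carbon at oxygen path, and the barrier in electronic energy above the separated molecules at ωB97M-V/def2-TZVP//B3LYP-D3(BJ)/def2-SVP in the gas phase of the endo methyl-bearing carbon at oxygen path lies 4.6 kcal/mol above that of the exo methyl-bearing carbon at oxygen path.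

What sets these transition states apart? Where do they sit on the way from the two molecules to the ring? The transition state is early in all four paths. How evenly do the two new bonds come along? In rising order of the synchronicity at the transition state: the endo methyl-bearing carbon at carbon path, 0.86; the exo methyl-bearing carbon at carbon path, 0.93, and the exo methyl-bearing carbon at oxygen path, 0.93, about the same; the endo methyl-bearing carbon at oxygen path, 0.99. For one pair of bonds in particular, C1-C8 and O4-C9 are about equally far along at the transition state of the endo methyl-bearing carbon at oxygen path.

That leaves the products, four isomers of one ring: `CC[C@H]1[C@H](OC(F)(F)F)[C@@H](C)ON1C`, `CC[C@@H]1[C@@H](C)[C@H](OC(F)(F)F)ON1C`, `CC[C@@H]1[C@H](C)[C@@H](OC(F)(F)F)ON1C` and `CC[C@H]1[C@@H](OC(F)(F)F)[C@H](C)ON1C`. On the product side, in rising order of the reaction energy in electronic energy between the separate, relaxed molecules of the two sides at ωB97M-V/def2-TZVP//B3LYP-D3(BJ)/def2-SVP in the gas phase: the exo methyl-bearing carbon at carbon path, -39.2 kcal/mol; the endo methyl-bearing carbon at carbon path, -38.0 kcal/mol; the exo methyl-bearing carbon at oxygen path, -35.5 kcal/mol, and the endo methyl-bearing carbon at oxygen path, -34.8 kcal/mol, about the same. Does the reaction energy go along with the barrier here?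

Among the four paths, in three of the four pairs that differ in both, the lower barrier in electronic energy above the separated molecules at ωB97M-V/def2-TZVP//B3LYP-D3(BJ)/def2-SVP in the gas phase goes with the higher reaction energy between the separate, relaxed molecules of the two sides, in the other one with the lower; in one further pair the barrier differs though the reaction energy does not.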